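Two terminal alkynes, `[CH:5]#[C:1]c1ccc(OC)cc1` and `[CH:5]#[C:1]CO`, differ in the group on C1: a 4-methoxyphenyl group in the first, a hydroxymethyl group in the second. C1 gains a bond in the reaction, and its neighbour C5 carries hydrogen in both alkynes. Each alkyne meets the same partner, `C=[NH+][CH2-]`, as drawn in `[CH2:9]=[NH+:2][CH2-:7].COc1ccc([C:1]#[CH:5])cc1>>COc1ccc([C:1]2=[CH:5][CH2:9][NH:2][CH2:7]2)cc1` and in `[CH2:9]=[NH+:2][CH2-:7].OC[C:1]#[CH:5]>>OC[C:1]1=[CH:5][CH2:9][NH:2][CH2:7]1`. Two bonds form, C9-C5 and C7-C1. The product, `COc1ccc([C:1]2=[CH:5][CH2:9][NH:2][CH2:7]2)cc1` or `OC[C:1]1=[CH:5][CH2:9][NH:2][CH2:7]1`, carries a five-membered ring with a carbon-carbon double bond between C1 and C5.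

One would expect conjugation of the aryl ring with the triple bond to lower the empty orbital of the alkyne. The forecaster reasoned that the para methoxy group would weaken this effect and leave it in place. The saturated carbon of the hydroxymethyl group should offer no such conjugation and should leave that orbital high. The forecaster thought that the hydroxyl group might reach toward N2 and recover part of the difference. The forecaster concluded that the aryl alkyne would have the lower barrier, and that the gap would be moderate.

The level is ωB97M-V/def2-TZVP//B3LYP-D3(BJ)/def2-SVP in the gas phase, the energies are given in electronic energy and a barrier is counted from the separated molecules, unless something else is named. The blind forecast that the 4-methoxyphenyl member would have the lower barrier does not hold: the barrier in electronic energy above the separated molecules at ωB97M-V/def2-TZVP//B3LYP-D3(BJ)/def2-SVP in the gas phase for the hydroxymethyl member, -0.9 kcal/mol, is lower than that for the 4-methoxyphenyl member, 2.2 kcal/mol. From one member to the other, the barrier in electronic energy above the separated molecules at ωB97M-V/def2-TZVP//B3LYP-D3(BJ)/def2-SVP in the gas phase of the hydroxymethyl member lies 3.1 kcal/mol below that of the 4-methoxyphenyl member. Concerning the size of that gap, the blind forecast of 2.5 kcal/mol for the gap by which the 4-methoxyphenyl member would lie below the other, both barriers taken in electronic energy above the separated molecules at ωB97M-V/def2-TZVP//B3LYP-D3(BJ)/def2-SVP in the gas phase, came out 5.6 kcal/mol too large. For comparison, the barrier in electronic energy above the separated molecules at B3LYP-D3(BJ)/def2-SVP in the gas phase for the hydroxymethyl member, -2.6 kcal/mol, is lower than that for the 4-methoxyphenyl member, -0.1 kcal/mol.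

The varied group stands on C1. The next bond to ask about is C7-C1. C7-C1 at the transition state of the hydroxymethyl member, 2.54 Å, is shorter than that bond at the transition state of the 4-methoxyphenyl member, 2.60 Å. The other new bond reaches the terminal carbon C5, where C9-C5 at the transition state of the 4-methoxyphenyl member, 2.43 Å, is shorter than that bond at the transition state of the hydroxymethyl member, 2.52 Å. Within each member the two distances can be set side by side. C9-C5 at the transition state of the 4-methoxyphenyl member, 2.43 Å, is shorter than C7-C1, 2.60 Å. C9-C5 at the transition state of the hydroxymethyl member, 2.52 Å, and C7-C1, 2.54 Å, are about the same.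

For progress along the path, by bond order is meant the Wiberg bond order in the IAO basis, at B3LYP-D3(BJ)/def2-SVP. C9-C5 and C7-C1 are about equally far along at the transition state of the hydroxymethyl member. The mean share of their change in bond order that the two forming bonds have made at the transition state of the 4-methoxyphenyl member, 18%, and that at the transition state of the hydroxymethyl member, 16%, are about the same, and the transition state is early in both members. On how evenly the two bonds change, the synchronicity at the transition state of the hydroxymethyl member, 0.96, is larger than that at the transition state of the 4-methoxyphenyl member, 0.84. At the end of the step, the reaction energy in electronic energy between the separate, relaxed molecules of the two sides at ωB97M-V/def2-TZVP//B3LYP-D3(BJ)/def2-SVP in the gas phase for the hydroxymethyl member, -88.8 kcal/mol, is lower than that for the 4-methoxyphenyl member, -87.0 kcal/mol.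

Does the C9-C5 distance at the transition state go with the barrier in this pair?

In this pair the lower barrier in electronic energy above the separated molecules at ωB97M-V/def2-TZVP//B3LYP-D3(BJ)/def2-SVP in the gas phase goes with the longer C9-C5 distance at the transition state.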